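`[H]/N=[CH:1]\[C:6](N)=[CH:7]/[NH2:3]`

N3-C1 forms, C6-C1 breaks and N3-C7 breaks, and you find these bonds in this reaction: `[H]/N=[CH:1]\[C:6](N)=[CH:7]/[NH2:3]>>N[C:6]#[CH:7].[H]/N=[CH:1]\[NH2:3]`. A class here gathers steps in which the same bonds change; in this step a carbon-nitrogen bond forms, a carbon-carbon bond breaks, a carbon-nitrogen bond breaks and a carbon-carbon double bond becomes a triple bond; its fellow members are steps that start from one molecule, from a public data set, recomputed here. For the class it counts which bonds change and which of them share an atom, nothing else in the molecule; no member has more than 10 non-hydrogen atoms.

What are you looking at on the left? One open chain of three carbons. C1 carries one hydrogen and a double bond to an imine nitrogen, and that nitrogen bears a hydrogen of its own. C6, the middle carbon, carries an amino group and is joined to C1 by a single bond and to C7 by a double bond. C7 carries one hydrogen and an amino group whose nitrogen is N3, with two hydrogens on it.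

Where does N3 have to go? To C1, three bonds away along the chain. And at the saddle point? There N3, C7, C6 and C1 form a ring of four atoms.

What is new on the right? Two molecules stand there in place of one. In formamidine, C1 now bears N3 as an amino group beside the imine nitrogen. In ethynamine, C6-C7 is a triple bond, with an amino group on C6 and one hydrogen on C7.

Both barriers are electronic energies in the gas phase, counted from the minimum at the reactant end of the path, on geometries from B3LYP-D3(BJ)/def2-SVP. At B3LYP/def2-SVP this step's barrier is 88.5 kcal/mol, at B3LYP-D3(BJ)/def2-SVP 88.1 kcal/mol: a move by -0.4 kcal/mol. The 56 steps of its class computed alike show -0.1 kcal/mol in the median for that change, eight of ten between -1.1 kcal/mol and +0.5 kcal/mol: this step lies inside that span. In the median the class hardly moves, by -0.1 kcal/mol: what matters is the allowance; for a next step of this class computed alike, add the class's median to its barrier at B3LYP/def2-SVP and allow 1.0 kcal/mol either way for the barrier at B3LYP-D3(BJ)/def2-SVP: the sum lay that near in eight of ten or more of the steps counted. This step's own barriers, 88.5 kcal/mol at B3LYP/def2-SVP and 88.1 kcal/mol at B3LYP-D3(BJ)/def2-SVP, differ by 0.4 kcal/mol; adding the median gives 88.4 kcal/mol and leaves 0.3 kcal/mol: within the allowance. The 56 steps counted include this step.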